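`CCO[C:7](=O)[O:1]/[CH:2]=[CH:5]\[CH:6]=[N:4]\C>>CCO[C:7](=O)[N:4](C)/[CH:6]=[CH:5]\[CH:2]=[O:1]`

`CC(C)O[C:7](=O)[O:1]/[CH:2]=[CH:5]\[CH:6]=[N:4]\C>>CC(C)O[C:7](=O)[N:4](C)/[CH:6]=[CH:5]\[CH:2]=[O:1]`

The pair shown is made of two reactions of a single class: each time, from left to right as drawn, a 1,5-shift of an acyl group from oxygen to nitrogen.

One group tells the two drawings apart: the ethoxy member carries an ethoxy group on C7, and the isopropoxy member carries an isopropoxy group on that atom. On the left-hand side of each reaction stands an open-chain carbonate. C7 is its carbonyl carbon, and O1 links C7 to C2, which is double-bonded to C5. C5 carries C6, and C6 is double-bonded to N4, an imine nitrogen with a methyl group. On the right-hand side stands a carbamate, with C7 on N4. The chain from N4 through C6 and C5 ends at C2 as an aldehyde, with O1 as its oxygen. The right-hand side has the new bond N4-C7, and O1-C7 is gone. C6-C5 rises to a double bond, and so does C2-O1. N4-C6 drops to a single bond, and so does C5-C2. The changed group sits directly on an atom whose bonds change, on both sides: it is attached through its own oxygen to C7, which holds O1 on the left-hand side and N4 on the right-hand side.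

Structures are not part of the comparison: reactants and products are those optimised at B3LYP-D3(BJ)/def2-SVP for both levels; either member's reaction energy is a difference between the reactant and the product, each at its lowest located minimum: right-hand side less left-hand side; neither the kind of energy nor the medium changes: each number is an electronic reaction energy in the gas phase; lower means more negative or less positive, and a lower member is named only where the two differ by more than 1.0 kcal/mol.

The ethoxy member's reaction energy at B3LYP-D3(BJ)/def2-SVP amounts to -12.3 kcal/mol, the isopropoxy member's to -13.4 kcal/mol, so that the isopropoxy member lies 1.1 kcal/mol lower.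

For the reaction energy at ωB97M-V/def2-TZVP the calculation returns -8.2 kcal/mol for the ethoxy member and -8.0 kcal/mol for the isopropoxy member: a difference of 0.2 kcal/mol, too close to call.

The difference, the isopropoxy member's reaction energy less the ethoxy member's, is what a formal exchange would cost or give: the isopropoxy member's reaction forwards together with the ethoxy member's backwards.

The ethoxy member's reaction energy shifts by +4.1 kcal/mol between B3LYP-D3(BJ)/def2-SVP and ωB97M-V/def2-TZVP; the isopropoxy member's shifts by +5.4 kcal/mol; the difference reads -1.1 kcal/mol at B3LYP-D3(BJ)/def2-SVP and +0.2 kcal/mol at ωB97M-V/def2-TZVP and so changes by 1.3 kcal/mol.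

The count for this class covers 171 pairs built from 150 reactions: a reaction energy shifts by 2.7 kcal/mol in the median, a difference by 0.5 kcal/mol (sizes only); eight in ten differences change by 1.4 kcal/mol at most; a lower member is named at B3LYP-D3(BJ)/def2-SVP in 109 pairs; at ωB97M-V/def2-TZVP that member stays lower in 96, gives way in 1, and the call is too close in 12; this pair was itself counted for the class.

For one more pair from the class, the difference at B3LYP-D3(BJ)/def2-SVP serves as the estimate at ωB97M-V/def2-TZVP, to within 1.4 kcal/mol eight times out of ten; of the 109 ranked pairs the ranking survives in 96; one reaction energy alone shifts by 2.7 kcal/mol in the median, at least double the 0.5 kcal/mol of a difference; whether either level is right in itself, these counts do not say.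

In this pair the difference changes by 1.3 kcal/mol, within the rule's 1.4 kcal/mol; at B3LYP-D3(BJ)/def2-SVP the lower reaction energy belongs to the isopropoxy member; at ωB97M-V/def2-TZVP the call is too close.

How often such an estimate holds was counted on some computed cases of the class; for further cases it may hold less often.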